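Start with the drawing: `C[C:2](=[O:4])/[CH:5]=[CH:7]\[O:1][C:8](=O)c1ccc(F)cc1>>C/[C:2]([O:4][C:8](=O)c1ccc(F)cc1)=[CH:5]/[CH:7]=[O:1]`. C8 is the carbonyl carbon of the ester group on O1, and the 4-fluorophenyl ring hangs directly on it. O1 sits on C7, O4 sits on C2, and C5 links C7 to C2. O4-C8 forms and O1-C8 breaks. Along the chain, C7-O1 rises to a double bond and C2-C5 rises to a double bond. O4-C2 drops to a single bond and C5-C7 drops to a single bond. The partner to compare is `C[C:2](=[O:4])/[CH:5]=[CH:7]\[O:1][CH:8]=O`, the hydrogen member, with a hydrogen atom on C8 in place of the ring. So the one change sits on the reacting atom itself, the carbon that gains one bond and loses another.

What should a swap of groups on C8 do to the barrier? The forecaster reasoned that an aryl ring conjugated with the carbonyl would stabilise the reactant. It reasoned that this stabilisation would be partly lost at the transition state, because the two oxygens would share positive charge on C8. The forecaster thought that hydrogen would have nothing to lose there. The para fluorine was thought to be a weak modulator. The forecaster also expected the flat ring to twist away from the migrating framework, while hydrogen would need no such twist. The forecaster expected the hydrogen member to have the lower barrier. It also expected the gap to stay limited, because C8 should keep carbonyl character at the transition state.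

The level is ωB97M-V/def2-TZVP//B3LYP-D3(BJ)/def2-SVP in the gas phase and the energies are given in electronic energy, unless something else is named; a barrier is counted from the reactant at its lowest located minimum. The blind forecast that the hydrogen member would have the lower barrier holds: the barrier in electronic energy above the reactant at its lowest located minimum at ωB97M-V/def2-TZVP//B3LYP-D3(BJ)/def2-SVP in the gas phase for the 4-fluorophenyl member, 20.9 kcal/mol, is higher than that for the hydrogen member, 15.9 kcal/mol. On the size of the gap, the blind forecast of 3.0 kcal/mol for the gap by which the hydrogen member would lie below the other, both barriers taken in electronic energy above the reactant at its lowest located minimum at ωB97M-V/def2-TZVP//B3LYP-D3(BJ)/def2-SVP in the gas phase, came out 2.0 kcal/mol too small, which counts as a hit. For the pair as a whole, the barrier in electronic energy above the reactant at its lowest located minimum at ωB97M-V/def2-TZVP//B3LYP-D3(BJ)/def2-SVP in the gas phase of the 4-fluorophenyl member lies 5.0 kcal/mol above that of the hydrogen member.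

Now the two transition states. By bond order is meant the Wiberg bond order in the IAO basis, at B3LYP-D3(BJ)/def2-SVP. The group sits on C8, so the bonds to ask about are the two at that carbon, O4-C8 and O1-C8. How far have they come in each member? The two members are about the same in the mean share of their change in bond order that the two forming and breaking bonds have made, the share of its change in bond order that O4-C8 has made and the share of its change in bond order that O1-C8 has made, all at the transition state. Next, how evenly do the bonds change? In the calculation, the synchronicity at the transition state of the hydrogen member, 1.00, is larger than that at the transition state of the 4-fluorophenyl member, 0.94. On where the transition state sits along the path, the transition state is central in both members.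

Then the far end of the step, the product with the ester group on O4: the reaction energy in electronic energy between the separate, relaxed molecules of the two sides at ωB97M-V/def2-TZVP//B3LYP-D3(BJ)/def2-SVP in the gas phase for the 4-fluorophenyl member, 5.5 kcal/mol, is higher than that for the hydrogen member, 2.7 kcal/mol. Last note for later, the barriers once more: the barrier in electronic energy above the reactant at its lowest located minimum at B3LYP-D3(BJ)/def2-SVP in the gas phase for the 4-fluorophenyl member, 19.7 kcal/mol, is higher than that for the hydrogen member, 14.5 kcal/mol.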